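The reactant `C[C:6]1(C)[CH2:4][C:3]1(N)[C:2](=O)O` is a ring of three carbons. C6 carries two methyl groups, C4 is a methylene, and C3 carries both an amino group and the carboxyl carbon C2. The product `C=C(N)C(C)(C)C(=O)O` is an open chain in which the carboxyl group stands on the carbon with the two methyl groups, while the amino carbon is doubly bonded to the methylene.

Which bonds must change to get from one drawing to the other? The ring bond C6-C4 breaks. The bond C3-C2 breaks, and C6-C2 forms, so the carboxyl group moves from one ring carbon to its neighbour. C3-C4 rises to a double bond. The link between C3 and C6 stays single in both drawings.

What would one expect from these structures alone? The forecaster reasoned that the ring opening should come ahead of the migration. It reasoned that stretching C6-C4 would leave C6 short of electrons, that the two methyl groups would support this, and that the amino group would feed the growing double bond at C3. The forecaster thought that only then would the carboxyl carbon have a reason to slide from C3 toward C6. One transition state was expected, with the path in two recognisable stages. The forecaster judged the migration to be the demanding part, so the transition state should lie past the midpoint of the change. The barrier was expected to be high for a thermal reaction.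

Before any number, two conventions. For how far a bond has come, the bond orders are of Wiberg's kind, in the IAO basis. For the energies, unless something else is named, an energy here is an electronic energy at B3LYP-D3(BJ)/def2-SVP in the gas phase, and a barrier is counted from the minimum at the reactant end of the path.

Where does the top of the path lie, and where do the three bonds around C6, C2 and C3 stand there? In the calculation, the transition state lies at 73% of the stretch of the path in which the bonds change. At that place the reacting atoms form a ring of four atoms, and 73% into the stretch of the path in which the bonds change, the electronic energy at B3LYP-D3(BJ)/def2-SVP in the gas phase stands at 63.1 kcal/mol above the minimum at the reactant end of the path; C6-C2 is 1.53 Å long (bond order 0.90), C3-C2 is 1.62 Å long (0.75), C6-C4 is 2.47 Å long (0.32).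

Which of the bonds to C6 is the one that has come furthest there? The computed bond orders say that at the transition state, C6-C2 is further along than C6-C4, and at the transition state, C6-C4 is further along than C3-C2.

On the position of the saddle point, the blind forecast that the transition state would be late holds: judged by how far the bond changes have come, the transition state is late.

Does the same sequence show along the whole path? Along the path C6-C2 changes before C6-C4. So for the bond that forms, the blind forecast that the ring opening would come ahead of the migration does not hold. As for the two bonds that break, the blind forecast that C6-C4 would change before C3-C2 along the path holds: along the path C6-C4 changes before C3-C2.

What remains to be done beyond the top? The bond to watch is the one that still ties the carboxyl carbon to C3. Close to the product end, 98% into the stretch of the path in which the bonds change, the electronic energy at B3LYP-D3(BJ)/def2-SVP in the gas phase stands at 44.3 kcal/mol above the minimum at the reactant end of the path; C6-C2 is 1.45 Å long (bond order 1.04), C3-C2 is 1.97 Å long (0.26), C6-C4 is 2.63 Å long (0.06).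

Is there a resting place between ring opening and the release of the carboxyl group? The blind forecast that the path would run in two stages holds: the path runs in two stages through a single transition state, with no minimum between them.

How high is the climb? The path itself has a 63.1 kcal/mol barrier in electronic energy above the minimum at the reactant end of the path at B3LYP-D3(BJ)/def2-SVP in the gas phase. On the same geometries, the second functional yields a 65.4 kcal/mol barrier in electronic energy above the minimum at the reactant end of the path at ωB97M-V/def2-TZVP//B3LYP-D3(BJ)/def2-SVP in the gas phase. Concerning the height, the blind forecast of 52.0 kcal/mol for the barrier in electronic energy above the minimum at the reactant end of the path at B3LYP-D3(BJ)/def2-SVP in the gas phase lies 11.1 kcal/mol under the calculated value.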